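Student: How high is the barrier of this step, and how far does the number differ from one level of theory to the next?

Tutor: Begin with the ring of atoms in which the bonds change: at the saddle point the reacting atoms form a ring of five atoms, and the drawn reaction lets you find each of them. From left to right, the step is `c1ccc([N+:5](=[CH2:7])[O-:2])cc1.Fc1ccc([C:9]#[CH:6])cc1>>Fc1ccc([C:9]2=[CH:6][O:2][N:5](c3ccccc3)[CH2:7]2)cc1`. Walk round that ring: O2, N5, C7, C9, C6, and back to O2.

As drawn, from left to right, this step is a 1,3-dipolar cycloaddition of a nitrone to an alkyne.

On the left, N5 carries the phenyl ring, O2 and the methylene carbon C7. N5 bears a formal positive charge and O2 a formal negative charge. In the second molecule, C9 carries the ring with the fluorine, and C6 is the end of the triple bond, with its hydrogen. On the right, C7-C9 is a new bond and O2-C6 is a new bond, so two bonds form. C7-N5 drops to a single bond. C9-C6, drawn triple on the left, is drawn double on the right.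

The saddle point and the minima on both sides were optimised at B3LYP-D3(BJ)/def2-SVP in the gas phase, and every other level is a single point on those structures. How high is the barrier at the geometry's own level? What does each of the other levels give, and how large is each shift?

For all that comes next, energies are given in electronic energy at B3LYP-D3(BJ)/def2-SVP in the gas phase and a barrier is counted from the separated molecules, unless something else is named. On their way to the saddle point, the two molecules meet a 6.3 kcal/mol barrier above the separated molecules, in electronic energy at B3LYP-D3(BJ)/def2-SVP in the gas phase. Change the basis set alone, and the same structures carry a 5.7 kcal/mol barrier above the separated molecules, in electronic energy at B3LYP-D3(BJ)/6-31G(d)//B3LYP-D3(BJ)/def2-SVP in the gas phase. Now stay with that basis set and strip off the dispersion term. The calculation then comes to a 13.0 kcal/mol barrier above the separated molecules, in electronic energy at B3LYP/6-31G(d)//B3LYP-D3(BJ)/def2-SVP in the gas phase. A different functional on the original basis set brings an 8.9 kcal/mol barrier above the separated molecules, in electronic energy at ωB97X-D/def2-SVP//B3LYP-D3(BJ)/def2-SVP in the gas phase.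

Now the reaction energies. The geometry's own level gives a -54.7 kcal/mol reaction energy between the separate, relaxed molecules of the two sides, in electronic energy at B3LYP-D3(BJ)/def2-SVP in the gas phase. With the basis set changed, the structures carry a -54.4 kcal/mol reaction energy between the separate, relaxed molecules of the two sides, in electronic energy at B3LYP-D3(BJ)/6-31G(d)//B3LYP-D3(BJ)/def2-SVP in the gas phase. The level stripped of its dispersion term has a -48.2 kcal/mol reaction energy between the separate, relaxed molecules of the two sides, in electronic energy at B3LYP/6-31G(d)//B3LYP-D3(BJ)/def2-SVP in the gas phase. The remaining level has a -59.7 kcal/mol reaction energy between the separate, relaxed molecules of the two sides, in electronic energy at ωB97X-D/def2-SVP//B3LYP-D3(BJ)/def2-SVP in the gas phase.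

Now the shifts of the barrier against the geometry's own level, in the same sequence of levels. From B3LYP-D3(BJ)/def2-SVP to B3LYP-D3(BJ)/6-31G(d)//B3LYP-D3(BJ)/def2-SVP the barrier, counted from the separated molecules, moves by 0.6 kcal/mol: the two values count as about the same; both barriers are in electronic energy in the gas phase. Next in the sequence, from B3LYP-D3(BJ)/def2-SVP to B3LYP/6-31G(d)//B3LYP-D3(BJ)/def2-SVP the barrier, counted from the separated molecules, rises by 6.7 kcal/mol; both barriers are in electronic energy in the gas phase. And for the remaining level, from B3LYP-D3(BJ)/def2-SVP to ωB97X-D/def2-SVP//B3LYP-D3(BJ)/def2-SVP the barrier, counted from the separated molecules, rises by 2.6 kcal/mol; both barriers are in electronic energy in the gas phase. Outside that comparison, ωB97M-V/def2-TZVP, which benchmarks usually find more accurate, gives this step a barrier of 11.1 kcal/mol and a reaction energy of -52.5 kcal/mol on the same geometries.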